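The question is how high the barrier of `CO/[CH:2]=[CH:6]/[CH:9]=[CH2:5].O=C[C:4](F)=[CH2:3]>>CO[C@@H:2]1[CH:6]=[CH:9][CH2:5][C@:4](F)(C=O)[CH2:3]1` is, and what that number depends on. C2, one end of the diene chain, carries the methoxy group, and C6 and C9 link it to the methylene end C5. In the other partner, C4 carries fluorine and the formyl group and is double-bonded to the methylene carbon C3. Two bonds form, C5-C4 and C2-C3, so a six-membered ring closes. C9-C6 rises to a double bond, while C5-C9, C6-C2 and C4-C3 drop to single bonds. As drawn, from left to right, this step is a Diels-Alder reaction. The transition state is endo, with formyl as the reference group, and s-cis.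

The forecaster reasoned that the methoxy group would make the diene electron-rich and the aldehyde would make the dienophile electron-poor. It thought the fluorine on C4 would weaken the dienophile slightly, but it judged that the pairing would still keep the barrier below that of the unsubstituted parent system. The forecaster also reasoned that trading two pi bonds for two sigma bonds should release much energy. It argued that lost conjugation and the new quaternary centre would trim that gain.

Now to the energies: here the level is ωB97M-V/def2-TZVP//B3LYP-D3(BJ)/def2-SVP in the gas phase, energies are told in electronic energy and a barrier is measured from the separated molecules, save where something else is named. The calculation places the saddle point at a barrier of 18.7 kcal/mol in electronic energy above the separated molecules at ωB97M-V/def2-TZVP//B3LYP-D3(BJ)/def2-SVP in the gas phase. The blind forecast of 14.0 kcal/mol for the barrier in electronic energy above the separated molecules at ωB97M-V/def2-TZVP//B3LYP-D3(BJ)/def2-SVP in the gas phase turned out 4.7 kcal/mol too low.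

The kinds of energy come next, beginning with a barrier of 20.3 kcal/mol in electronic energy with zero-point energy above the separated molecules at ωB97M-V/def2-TZVP//B3LYP-D3(BJ)/def2-SVP in the gas phase. Then stands a barrier of 19.4 kcal/mol in enthalpy above the separated molecules at ωB97M-V/def2-TZVP//B3LYP-D3(BJ)/def2-SVP in the gas phase. The series goes on to a barrier of 33.6 kcal/mol in free energy (harmonic, 1 atm) above the separated molecules at ωB97M-V/def2-TZVP//B3LYP-D3(BJ)/def2-SVP in the gas phase. The treatment of the low modes brings a barrier of 34.1 kcal/mol in free energy (low modes after Grimme, 1 atm) above the separated molecules at ωB97M-V/def2-TZVP//B3LYP-D3(BJ)/def2-SVP in the gas phase. A free energy for dissolved species refers to a standard state of unit molar concentration, whereas the gas convention refers to unit pressure. That standard state brings a barrier of 31.7 kcal/mol in free energy (harmonic, 1 M) above the separated molecules at ωB97M-V/def2-TZVP//B3LYP-D3(BJ)/def2-SVP in the gas phase. With the low modes treated after Grimme, the figure is a barrier of 32.2 kcal/mol in free energy (low modes after Grimme, 1 M) above the separated molecules at ωB97M-V/def2-TZVP//B3LYP-D3(BJ)/def2-SVP in the gas phase.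

The count can also start from the complex that the two partners form. This zero gives a barrier of 21.5 kcal/mol in electronic energy above the complex of the two partners at ωB97M-V/def2-TZVP//B3LYP-D3(BJ)/def2-SVP in the gas phase. Next come a barrier of 22.1 kcal/mol in electronic energy with zero-point energy above the complex of the two partners at ωB97M-V/def2-TZVP//B3LYP-D3(BJ)/def2-SVP in the gas phase and a barrier of 20.8 kcal/mol in enthalpy above the complex of the two partners at ωB97M-V/def2-TZVP//B3LYP-D3(BJ)/def2-SVP in the gas phase. The series continues with a barrier of 24.8 kcal/mol in free energy (harmonic, 1 atm) above the complex of the two partners at ωB97M-V/def2-TZVP//B3LYP-D3(BJ)/def2-SVP in the gas phase and a barrier of 23.8 kcal/mol in free energy (low modes after Grimme, 1 atm) above the complex of the two partners at ωB97M-V/def2-TZVP//B3LYP-D3(BJ)/def2-SVP in the gas phase. The molar standard state gives a barrier of 24.8 kcal/mol in free energy (harmonic, 1 M) above the complex of the two partners at ωB97M-V/def2-TZVP//B3LYP-D3(BJ)/def2-SVP in the gas phase and a barrier of 23.8 kcal/mol in free energy (low modes after Grimme, 1 M) above the complex of the two partners at ωB97M-V/def2-TZVP//B3LYP-D3(BJ)/def2-SVP in the gas phase.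

The last question is where the step leads. The step has a -43.9 kcal/mol reaction energy in electronic energy between the separate, relaxed molecules of the two sides at ωB97M-V/def2-TZVP//B3LYP-D3(BJ)/def2-SVP in the gas phase. The blind forecast of -37.0 kcal/mol for the reaction energy in electronic energy between the separate, relaxed molecules of the two sides at ωB97M-V/def2-TZVP//B3LYP-D3(BJ)/def2-SVP in the gas phase turned out 6.9 kcal/mol too high. The path shows a -40.3 kcal/mol reaction energy in electronic energy between the minima at the two ends of the path at ωB97M-V/def2-TZVP//B3LYP-D3(BJ)/def2-SVP in the gas phase. The path also has a -34.7 kcal/mol reaction energy in electronic energy between the minima at the two ends of the path at B3LYP-D3(BJ)/def2-SVP in the gas phase.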